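What does this open chain turn into when it closes, and which atoms end up bonded? Start with the groups at the reacting atoms in `CC[C:1]#[N+:3][N-:8][C:6](OC)=[O:7]>>CC[c:1]1[n:3][n:8][c:6](OC)[o:7]1`: an ethyl group sits on C1, and C6, which carries O7 as a carbonyl oxygen, also bears a methoxy group. The step drawn here, read from left to right, is a ring closure of an N-acyl nitrile imine to a 1,3,4-oxadiazole. The ring closes through the carbonyl oxygen of the alkoxycarbonyl group on nitrogen, not through that group's alkoxy oxygen. The reactant is an open chain: C1 is triple-bonded to N3, N3 carries a formal positive charge, and its neighbour N8 carries a formal negative charge and is bonded to C6. The product is a five-membered ring with no formal charge. Its atoms run C1, N3, N8, C6, O7 and back to C1. The new bond is C1-O7, and it closes the ring. As drawn, C1-N3 drops from a triple bond to a double bond, C6-O7 drops to a single bond, and N8-C6 rises to a double bond. Electronic energies in the gas phase are used throughout; each reaction energy is taken between the reactant and the product, each at its lowest located minimum; the two levels differ in how the energy is computed, not in the structures: the geometries are those of B3LYP-D3(BJ)/def2-SVP. From M06-2X/def2-TZVP to ωB97M-V/def2-TZVP this step's reaction energy goes from -26.7 kcal/mol to -29.8 kcal/mol; the shift is -3.1 kcal/mol. Among the 134 steps counted for this class, the shift has a median of -3.3 kcal/mol, eight of ten from -3.6 kcal/mol to -3.1 kcal/mol; this step, one of those counted, lies at the upper end of that span. For a further step in this class, the reaction energy at ωB97M-V/def2-TZVP is estimated as the one at M06-2X/def2-TZVP less 3.3 kcal/mol, give or take 0.3 kcal/mol, as far as that span reaches from the median; it is the shift's spread that the margin measures: how near either level comes to the true value is another matter. Worked on this step, -26.7 kcal/mol less 3.3 kcal/mol makes -30.0 kcal/mol, where ωB97M-V/def2-TZVP gives -29.8 kcal/mol, 0.2 kcal/mol away, inside the margin.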